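On the board stands a sulfonium ylide and what it gives as drawn: `C[S@@+:1]([CH-:6]c1ccco1)[CH:8]1CCC[CH2:3]1>>C[S:1][CH2:6]c1ccco1.C1C[CH:8]=[CH:3]C1`. Let us read the left side slowly. S1 carries a formal positive charge and three carbon groups: a methyl group, the ring carbon C8, and C6. C6 holds the formal negative charge, one hydrogen and a furan ring. C8 belongs to a saturated ring, and its neighbour in that ring, C3, holds H3. The saturated ring has five carbons, and the alkene on the right has a ring of five carbons as well. We can trace a chain of bonds from C6 through S1, C8 and C3 out to H3, and the new bond H3-C6 joins the two ends of that chain.

As drawn, from left to right, this step is an alpha',beta elimination of a free sulfonium ylide over five centres, the ylide carbon taking the beta hydrogen, giving an alkene and a sulfide.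

On the right, H3-C6 is new, H3-C3 and C8-S1 are broken, and C3-C8 rises to a double bond. S1 stays bonded to C6 and to the methyl group, which gives the sulfide `C[S:1][CH2:6]c1ccco1`, and C3 and C8 stand in the alkene `C1=CCCC1`. The formal charges on S1 and C6 are gone on that side.

Two conventions go on the board next. Bond orders are Wiberg bond orders in the IAO basis. What follows is electronic energy at B3LYP-D3(BJ)/def2-SVP in the gas phase, with each barrier counted from the minimum at the reactant end of the path, wherever nothing else is named.

Now we follow the path. We look at H3, between C3 and C6, and at C8-S1. 50% of the way along the stretch of the path in which the bonds change, the electronic energy at B3LYP-D3(BJ)/def2-SVP in the gas phase lies 13.5 kcal/mol above the minimum at the reactant end of the path; H3-C6 measures 1.72 Å (bond order 0.21), H3-C3 measures 1.19 Å (0.71), C8-S1 measures 2.43 Å (0.39).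

Where does the transition state lie? The transition state is reached at 55% of the stretch of the path in which the bonds change. Judged by how far the bond changes have come, the transition state is early.

How high is it? The climb comes out as a barrier of 13.8 kcal/mol in electronic energy above the minimum at the reactant end of the path at B3LYP-D3(BJ)/def2-SVP in the gas phase. Right beside it stands a barrier of 23.6 kcal/mol in electronic energy above the minimum at the reactant end of the path at ωB97M-V/def2-TZVP//B3LYP-D3(BJ)/def2-SVP in the gas phase. The path has a single stage.

Our attention goes back to the two bonds of H3. Do H3-C3 and H3-C6 change together, or one after the other? Along the path H3-C3 and H3-C6 change together.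

Then there is the bond to sulfur. Where does C8-S1 stand at the transition state beside H3-C6 and H3-C3? C8-S1 is further along than H3-C6 at the transition state, and at the transition state, C8-S1 is further along than H3-C3.

We now look again at H3-C6, H3-C3 and C8-S1. 98% of the way along the stretch of the path in which the bonds change, the electronic energy at B3LYP-D3(BJ)/def2-SVP in the gas phase lies 12.6 kcal/mol below the minimum at the reactant end of the path; H3-C6 measures 1.10 Å (bond order 0.89), H3-C3 measures 2.05 Å (0.04), C8-S1 measures 2.75 Å (0.06).

The path goes on beyond the point at 98% of that stretch: the energy there is still 12.7 kcal/mol above the minimum at the product end of the path. The step has a -25.3 kcal/mol reaction energy in electronic energy between the minima at the two ends of the path at B3LYP-D3(BJ)/def2-SVP in the gas phase.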